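`COc1cccc(-c2ccc[n:5][c:1]2[N:7]=[N+:6]=[N-:9])c1`

Let us begin with what is drawn. A pyridine ring carries the azide group on C1, the carbon right beside the ring nitrogen N5. The other neighbour of C1 is a ring carbon bearing a phenyl ring, and that phenyl ring has a methoxy group on it. We write the whole step on the board: `COc1cccc(-c2ccc[n:5][c:1]2[N:7]=[N+:6]=[N-:9])c1>>COc1cccc(-c2ccc[n:5]3[c:1]2[n:7][n:6][n:9]3)c1`. From C1 the azide chain runs through N7 and N6 to N9, its free end. On the right that end is bonded to N5: N5-N9 forms, and a five-membered ring now shares an edge with the six-membered ring. No atom enters or leaves, and the phenyl ring with its methoxy group stays where it was.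

The step drawn here, read from left to right, is an azide-tetrazole ring closure.

How high is the saddle point on the way to that new ring? How far does the number differ from one level to another? We locate the saddle point and the minima on both sides at B3LYP-D3(BJ)/def2-SVP, and every other level is a single point on those structures. What follows is electronic energy at B3LYP-D3(BJ)/def2-SVP in the gas phase wherever nothing else is named, with each barrier counted from the reactant at its lowest located minimum. Each barrier belongs to a level, and we keep the name beside each number. We start with the level that supplied the structures, which gives a 19.1 kcal/mol barrier in electronic energy above the reactant at its lowest located minimum at B3LYP-D3(BJ)/def2-SVP in the gas phase. Next on the board comes a 21.7 kcal/mol barrier in electronic energy above the reactant at its lowest located minimum at M06-2X/6-311+G(d,p)//B3LYP-D3(BJ)/def2-SVP in the gas phase. The third entry is a 19.4 kcal/mol barrier in electronic energy above the reactant at its lowest located minimum at ωB97M-V/def2-TZVP//B3LYP-D3(BJ)/def2-SVP in the gas phase.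

Now the far end of the arrow. Where does the fused ring lie relative to the open azide? We begin again with the level of the structures and write a -2.4 kcal/mol reaction energy in electronic energy between the separate, relaxed molecules of the two sides at B3LYP-D3(BJ)/def2-SVP in the gas phase. Beside it goes a -4.7 kcal/mol reaction energy in electronic energy between the separate, relaxed molecules of the two sides at M06-2X/6-311+G(d,p)//B3LYP-D3(BJ)/def2-SVP in the gas phase. The last entry in this row is a -6.6 kcal/mol reaction energy in electronic energy between the separate, relaxed molecules of the two sides at ωB97M-V/def2-TZVP//B3LYP-D3(BJ)/def2-SVP in the gas phase.

Back to the saddle point, and to the gap between each single-point barrier and the one from the level of the structures. We take the levels in the order we wrote them. Going from B3LYP-D3(BJ)/def2-SVP to M06-2X/6-311+G(d,p)//B3LYP-D3(BJ)/def2-SVP, in electronic energy in the gas phase, raises the barrier, counted from the reactant at its lowest located minimum, by 2.6 kcal/mol. For the remaining level, going from B3LYP-D3(BJ)/def2-SVP to ωB97M-V/def2-TZVP//B3LYP-D3(BJ)/def2-SVP, in electronic energy in the gas phase, moves the barrier, counted from the reactant at its lowest located minimum, by 0.3 kcal/mol, which counts as about the same.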